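On seeing `C[C:9](=[CH2:5])[O:6][CH2:7][C:4]#[C:8]c1ccco1>>C[C:9]([CH2:5][C:8](c1ccco1)=[C:4]=[CH2:7])=[O:6]`, the forecaster thought that six atoms would reorganise in one cyclic shift, with no intermediate on the way. As drawn, from left to right, this step is a propargyl Claisen-type [3,3]-sigmatropic rearrangement to an allene.

Before anything is believed about this step, the drawing deserves a careful reading. C9 carries a methyl group, is double-bonded to C5 and is single-bonded to O6. O6 is joined to C7, C7 is joined to C4, and C4 is triple-bonded to C8, which carries the furan ring. In the same step, C5-C8 forms and O6-C7 breaks. C9-O6 rises to a double bond and C5-C9 drops to a single bond. C7-C4 rises to a double bond, and the triple bond between C4 and C8 ends as one of the two double bonds of the allene. Counted through C5, C9, O6, C7, C4 and C8, the reacting atoms make a ring of six atoms at the transition state.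

Three things have to be known: how high the barrier is, how long the two changing bonds are at the transition state, and where on the path that state sits. The forecaster reasoned that the methyl group would enrich C9 in electrons and ease the loss of O6-C7. It reasoned that the furan ring should conjugate with the growing allene and should also lower the barrier. The forecaster argued that the linear triple bond would resist the cyclic geometry. It also argued that the propargyl system would be somewhat more demanding than its allylic relative. The forecaster concluded that these opposing effects would balance into one estimate of the barrier. The forecaster pictured a long forming bond and a clearly stretched breaking bond at the transition state. It inferred that neither bond would be far along, and that the transition state would therefore be central.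

What connects the two ends of the path? Along the path the bonds change in one stage, and the optimised saddle point has a single imaginary frequency of 517i cm-1. Which motions make up that mode? C5-C8 makes up 43% of the stretching of the two forming and breaking bonds in the imaginary mode, and O6-C7 makes up 57% of the stretching of the two forming and breaking bonds in the imaginary mode.

How long is the forming bond, and where does it finish? The calculation has C5-C8 measuring 1.52 Å at the product end of the path. The optimised saddle point shows C5-C8 measuring 2.12 Å at the transition state. The forecast of 2.25 Å for C5-C8 was 0.13 Å too long, which counts as a hit.

What about the breaking bond? Its starting value in the calculation is O6-C7 measuring 1.42 Å at the reactant end of the path. Next comes O6-C7 measuring 1.73 Å at the transition state. The forecast of 1.95 Å for O6-C7 was 0.22 Å too long.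

Lengths alone leave open how much bonding has really shifted, so a measure of the electrons is needed. Charges are IAO charges and bond orders are Wiberg bond orders in the IAO basis, at B3LYP-D3(BJ)/def2-SVP. For the two bonds drawn as forming and breaking, the calculation has C5-C8 with a bond order of 0.38 at the transition state and O6-C7 with a bond order of 0.57. Around the ring stand C9-O6 with a bond order of 1.30, C7-C4 with a bond order of 1.35 and C5-C9 with a bond order of 1.46. Then comes C4-C8 with a bond order of 2.25.

What do the charges do at the two ends of the breaking bond? On the oxygen end the calculation has -0.34 e on O6 at the reactant end of the path and -0.40 e on O6 at the transition state. The carbon end carries -0.05 e on C7 at the reactant end of the path and -0.11 e on C7 at the transition state.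

How much of each change has happened by the saddle point? C5-C8 stands at 38% of its change in bond order, and O6-C7 stands at 40% of its change in bond order. At the transition state, O6-C7 and C5-C8 are about equally far along. The two forming and breaking bonds have made 39% of their change in bond order on average at the transition state. The blind forecast that the transition state would be central does not hold: the transition state is early.

Only now do the energies come in, and their terms have to be fixed beforehand: unless something else is named, an energy here is an electronic energy at ωB97M-V/def2-TZVP on geometries from B3LYP-D3(BJ)/def2-SVP in the gas phase and a barrier is counted from the minimum at the reactant end of the path. What separates the two ends? The step comes with a -26.5 kcal/mol reaction energy between the minima at the two ends of the path, in electronic energy at ωB97M-V/def2-TZVP//B3LYP-D3(BJ)/def2-SVP in the gas phase.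

Could the surrounding medium change the climb? The barrier, counted from the reactant at its lowest located minimum, moves by 0.3 kcal/mol on the way from the gas phase into the SMD (solvation model based on density) continuum model of acetonitrile, at B3LYP-D3(BJ)/def2-SVP, in electronic energy: the two values count as about the same. For the other solvent, the barrier, counted from the reactant at its lowest located minimum, moves by 0.1 kcal/mol on the way from the gas phase into the SMD (solvation model based on density) continuum model of toluene, at B3LYP-D3(BJ)/def2-SVP, in electronic energy: the two values count as about the same.

How high is the climb itself, and how far can one method be trusted on its own? With the saddle point and the minima on both sides kept as optimised at B3LYP-D3(BJ)/def2-SVP, the barrier in electronic energy above the minimum at the reactant end of the path in the gas phase comes to 24.1 kcal/mol at B3LYP-D3(BJ)/def2-SVP, 28.0 kcal/mol at M06-2X/6-31G(d), 24.7 kcal/mol at PBE0-D3(BJ)/def2-SVP, 28.0 kcal/mol at ωB97X-D/6-311+G(d,p) and 28.3 kcal/mol at ωB97M-V/def2-TZVP. The blind forecast of 29.0 kcal/mol for the barrier in electronic energy above the minimum at the reactant end of the path at ωB97M-V/def2-TZVP//B3LYP-D3(BJ)/def2-SVP in the gas phase was 0.7 kcal/mol too high, which counts as a hit.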